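`Clc1ccccc1[C:9]#[N+:3][S-:6].CC(C)(C)[C:5]#[CH:2]`

Start with the drawings. The alkyne `[CH:2]#[C:5]C(C)(C)C` carries a tert-butyl group on C5 and a hydrogen on C2. Its partner is a chain of carbon, nitrogen and sulfur: C9, N3 and S6. Two versions of that partner are compared: `[S-:6][N+:3]#[C:9]c1ccccc1Cl`, with a 2-chlorophenyl group on C9, and `C[C:9]#[N+:3][S-:6]`, with a methyl group in the same place. C9-C5 forms and S6-C2 forms. The product in both cases is an isothiazole, a five-membered ring with the tert-butyl group and the varied group on neighbouring carbons. The one change sits directly on an atom that gains a bond, and the new partner of that atom is the carbon holding the tert-butyl group.

The forecaster reasoned that an aryl group on C9 would spread the carbon-nitrogen-sulfur system over the ring and settle the starting molecule. It expected part of that gain to be given up as the chain bends toward the transition state. It reasoned that the forming C9-C5 bond would bring the group on C9 right up against the tert-butyl group on C5. A methyl group should tolerate this easily, while a 2-chlorophenyl group should pay extra for it. The forecaster concluded that the methyl member would have the lower barrier, and it guessed a size for the gap.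

What follows is electronic energy at ωB97M-V/def2-TZVP on geometries from B3LYP-D3(BJ)/def2-SVP in the gas phase wherever nothing else is named, with each barrier counted from the separated molecules. Now the order of the two members. The blind forecast that the methyl member would have the lower barrier does not hold: the barrier in electronic energy above the separated molecules at ωB97M-V/def2-TZVP//B3LYP-D3(BJ)/def2-SVP in the gas phase for the methyl member, 16.6 kcal/mol, is higher than that for the 2-chlorophenyl member, 15.0 kcal/mol. Stated from one member to the other, the barrier in electronic energy above the separated molecules at ωB97M-V/def2-TZVP//B3LYP-D3(BJ)/def2-SVP in the gas phase of the 2-chlorophenyl member lies 1.6 kcal/mol below that of the methyl member. As for the size of the gap, the blind forecast of 2.5 kcal/mol for the gap by which the methyl member would lie below the other, both barriers taken in electronic energy above the separated molecules at ωB97M-V/def2-TZVP//B3LYP-D3(BJ)/def2-SVP in the gas phase, came out 4.1 kcal/mol too large.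

Now the transition states themselves. Charges are IAO charges and bond orders are Wiberg bond orders in the IAO basis, at B3LYP-D3(BJ)/def2-SVP. The varied group sits on C9. The bond to look at next is C9-C5, and beside it S6-C2. At the transition state of the 2-chlorophenyl member, S6-C2 and C9-C5 are about equally far along, and S6-C2 and C9-C5 are about equally far along at the transition state of the methyl member. The two members are about the same in the share of its change in bond order that C9-C5 has made, the share of its change in bond order that S6-C2 has made, the charge on C9, the charge on C5 and the charge on C2, all at the transition state. The transition state is early in both members.

The sulfur end of the chain remains to be read. The charge on S6 at the transition state of the methyl member, 0.05 e, is more negative than that at the transition state of the 2-chlorophenyl member, 0.08 e.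

Both members end at an isothiazole. The reaction energy in electronic energy between the separate, relaxed molecules of the two sides at ωB97M-V/def2-TZVP//B3LYP-D3(BJ)/def2-SVP in the gas phase for the methyl member, -81.8 kcal/mol, is higher than that for the 2-chlorophenyl member, -83.0 kcal/mol.

One more pair of barriers remains, from the method that supplied the geometries. The barrier in electronic energy above the separated molecules at B3LYP-D3(BJ)/def2-SVP in the gas phase for the methyl member, 12.2 kcal/mol, and that for the 2-chlorophenyl member, 11.4 kcal/mol, are about the same.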